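The labelled reaction `c1(C(OC)=O)[nH]c2ccc(Br)cc2c1Sc1cc(c(c(OC[CH:1]=[CH2:5])[c:7]1)OC)OC>>c1c(c(OC)c2[c:7](c1Sc1c(C(=O)OC)[nH]c3ccc(cc31)Br)[C@@H:1]([CH2:5])CO2)OC` places the reacting carbon C7 on a benzene ring. C7 carries no hydrogen and is drawn as the radical centre. Both of its ring neighbours bear a substituent: one holds the sulfur bridge to the bromoindole ester, the other the ether oxygen of the allyl chain. Two methoxy groups occupy the next ring positions beyond that oxygen. In the chain, the oxygen is joined to a methylene group, which is joined to C1, and C1 is double-bonded to the terminal carbon C5. As drawn, the step is an attack of an aryl radical on an allyl group that makes a five-membered ring. Between the drawn structures, C1-C7 forms and C5-C1 drops to a single bond. In the product, C5 is drawn as the radical centre and C1 is a stereocentre. How close do C1 and C7 stand at the saddle point, and what does C5-C1 look like there? The optimised transition state has C1-C7 of length 2.36 Å in the transition state and a C5-C1 distance of 1.34 Å at the saddle point. For comparison, the reactant has C5-C1 measuring 1.32 Å at the path's reactant end. The product structure has C5-C1 of length 1.48 Å at the product end and a C1-C7 distance of 1.52 Å at the end of the path. What does the closure cost, and how much energy does the step release? A neural network potential named OrbMol v2 produced both energies and geometries. Throughout this account, energies are gas-phase electronic energy, measured from the path's first minimum. The computation shows a barrier that comes to 2.0 kcal/mol. For the step as a whole, the closure has a reaction energy that comes to -36.0 kcal/mol between the minima at either end. One starting conformer stands behind the barrier. The potential imitates ωB97M-V with def2-TZVPD.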